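`[CoH:1]<-1(<-[CH:3](c2ccc(cc2)-n2cnc3c(-c4ccccc4)csc3c2=O)=[CH2:2]1)(<-[C-]#[O+])(<-[C-:6]#[O+])<-[P:4](C)(C)C`

The aryl group on C3, with its remote fused heterocycle, stays as it is on both sides of this step, and the change lies between Co1, H1 and the alkene carbons C2 and C3: `[CoH:1]<-1(<-[CH:3](c2ccc(cc2)-n2cnc3c(-c4ccccc4)csc3c2=O)=[CH2:2]1)(<-[C-]#[O+])(<-[C-:6]#[O+])<-[P:4](C)(C)C>>[Co:1](<-[P:4](C)(C)C)([C@@H:3]([CH3:2])c1ccc(cc1)-n1c(=O)c2scc(c2nc1)-c1ccccc1)(<-[C-:6]#[O+])<-[C-]#[O+]`.

As drawn, the step is an insertion of an alkene into a cobalt-hydrogen bond that gives the branched alkyl. In the starting complex Co1 bears trimethylphosphine and two carbon monoxide ligands. The alkene starts lined up with the bond from Co1 to H1. On Co1, P4 starts opposite H1, and at the end it still stands opposite H1. C2-H1 forms, and Co1-H1 and Co1-C2 pass into an agostic contact. The drawing leaves it out, but at the end H1 and C2 are still held by Co1, an agostic contact. Both energies and geometries were obtained with the neural network potential OrbMol v2; OrbMol v2 aims to copy ωB97M-V/def2-TZVPD, and a small network trained at this level on like steps corrected both geometries and energies. All three points were treated as singlets.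

The forecaster had the structures, the type of step, the method and a remark on the start, and no number. The forecaster took the start for a saturated hydride with the alkene already in position, and judged that little reorganisation was needed. It reasoned that the spherical orbital of H1 can bond to C2 and the metal at once, and it therefore expected a small barrier. It judged that the electron-rich phosphine opposite H1 weakened the hydride bond and helped a little, while the carbonyl ligands kept the metal fairly electrophilic and held the alkene firmly. It weighed some steric strain from placing cobalt on the benzylic carbon C3 against the aryl ring, which it expected to stabilise the developing charge there, the remote electron-poor heterocycle having only a modest electronic effect. For the product, an electron-deficient alkyl, it set the loss of the alkene donation and the cobalt-hydrogen bond against a strong new carbon-hydrogen bond and a fairly weak cobalt-carbon bond, and it expected an agostic contact from the new methyl group or a contact from the ring to recover part of the cost of the vacant site, leaving the step slightly downhill. It placed the saddle point early to middling, with Co1-H1 only slightly stretched and C2-H1 still long.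

Barriers count from the starting form, as gas-phase electronic energy. The calculation located a saddle point 1.0 kcal/mol above the start. A single starting conformer underlies the barrier. For the barrier the guess came to 7.0 kcal/mol, 6.0 kcal/mol too high. The second minimum sits 3.4 kcal/mol below the first, which leaves 4.4 kcal/mol for the reverse step. The guess for end minus start, -2.0 kcal/mol, turned out 1.4 kcal/mol too high.

Turning to the geometry, C2-H1 is 1.69 Å at the saddle point and 1.22 Å in the product form. The guess for C2-H1 in the transition structure, 1.68 Å, ended up 0.01 Å too short. Co1-H1 goes from 1.47 Å through 1.49 Å at the transition state to 1.63 Å. The guess for Co1-H1 in the transition state, 1.53 Å, came out 0.04 Å too long. At the transition state Co1-C2 measures 2.11 Å; it is 2.16 Å in the reactant form and 2.13 Å in the product form. The angle C3-Co1-H1 measures 91° at the saddle. Along the carbon framework, C3-C2 reads 1.40 Å in the transition structure, against 1.37 Å in the reactant form and 1.47 Å in the product form. Co1-C3 goes from 2.10 Å at the saddle point to 1.99 Å in the product form. Among the ligands that stay on the metal, Co1-P4 passes from 2.20 Å in the reactant form to 2.18 Å at the saddle and to 2.15 Å in the product form. In the reactant form Co1-C6 is 1.76 Å, at the transition state 1.78 Å, in the product form 1.82 Å.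

One arrangement of the ligands was computed, and no other reactive group of the molecule was tried. Zero-point energy is missing from the electronic energies, and a hydrogen moves in this step. In one direction, forward or back, the barrier is near the error of the method. Which carbon ends on cobalt was set by the drawing and not found by the calculation.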